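`C[CH:5]([NH:7][CH2:2]N)[CH:4](O)O`

A methyl group and a hydrogen sit on C5, two hydroxyl groups and a hydrogen on C4, and an amino group and two hydrogens, H2 among them, on C2, in this reaction: `C[CH:5]([NH:7][CH2:2]N)[CH:4](O)O>>C[CH-:5]/[NH+:7]=[CH:2]/N.O[CH2:4]O`. What is called its class here: steps of two public data sets, computed anew, whose bonds form, break and change in order between the same elements and in the same pattern as this one's.

The reactant is one open-chain molecule with no ring anywhere. Its reacting backbone reads C4, C5, N7, C2. C4 is the end carbon with the two hydroxyl groups. C5 is the carbon with the methyl group, bonded to C4 and to N7. N7 is a secondary amine nitrogen with one hydrogen of its own. C2 is a methylene carbon with two nitrogens on it, N7 and the nitrogen of the amino group. So two atoms, C5 and N7, stand between C2 and C4 along the chain.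

Now the changes, all in the same step. C4-C5 breaks, and that cuts the molecule in two. C2-H2 breaks and C4-H2 forms, so H2 passes from C2 to C4, the carbon at the other end of that four-atom chain. C5-N7 is drawn as a single bond on both sides of the arrow. The hydroxyl groups on C4 and the amino group on C2 keep their bonds to those carbons.

Two molecules come out. The one-carbon product has C4 bearing its two hydroxyl groups and two hydrogens, with the former H2 as the new one. The three-carbon product carries a formal negative charge on C5, which now bears the methyl group and one hydrogen, and a formal positive charge on N7, which has a double bond to C2; C2 now bears one hydrogen and the amino group.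

Counted from the minimum at the reactant end of the path: electronic energies, gas phase, geometries from B3LYP-D3(BJ)/def2-SVP throughout. This step's barrier reads 81.3 kcal/mol at B3LYP/def2-SVP and 81.1 kcal/mol at B3LYP-D3(BJ)/def2-SVP, a move by -0.2 kcal/mol. That move has a median of -0.2 kcal/mol in its class (79 steps computed alike) and runs from -0.6 kcal/mol to +0.7 kcal/mol in eight of ten: this step lies inside that span. A small median move, -0.2 kcal/mol: what counts on a next step of this class computed alike is the allowance, 0.9 kcal/mol around the barrier at B3LYP/def2-SVP with the median added: it held in eight of ten or more of these steps. For this step the sum is 81.1 kcal/mol and the barrier at B3LYP-D3(BJ)/def2-SVP 81.1 kcal/mol: 0.0 kcal/mol apart, within the allowance; without the median added the miss is 0.2 kcal/mol; this step is itself among the 79 steps counted. With the geometries unchanged, a better level, ωB97M-V/def2-TZVP, gives this step a barrier of 89.8 kcal/mol.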